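In `C[C:5]#[C:2]C.Clc1cccc([S:8][OH:7])c1>>C/[CH:5]=[C:2](\C)[S@@:8](c1cccc(Cl)c1)=[O:7]`, C5-H7 and C2-S8 have to be made and O7-H7 has to be broken: what barrier does the calculation give this step, where does it stand in its class, and what is to be allowed for on a next step of that class?

The step drawn here, read from left to right, is a syn addition of a sulfenic acid to an alkyne over five centres, giving the vinyl sulfoxide.

The alkyne `C[C:5]#[C:2]C` is a four-carbon chain: its triple bond joins C5 and C2, and each of these two carbons carries one methyl group. The sulfenic acid `Clc1cccc([S:8][OH:7])c1` has S8 bound to O7 and to a phenyl ring with a chlorine meta to sulfur, and O7 carries H7. H7 passes from O7 to C5, and S8 attaches to C2. In the product `C/[CH:5]=[C:2](\C)[S@@:8](c1cccc(Cl)c1)=[O:7]`, C5-C2 is drawn as a double bond, C5 bears the former H7 and a methyl group, C2 bears S8 and a methyl group, and H7 and S8 stand cis to each other. The sulfur-oxygen bond is drawn double there, and S8 is a stereocentre, drawn as one enantiomer.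

Gas phase, electronic energies, barriers from the separated molecules; the geometries come from B3LYP-D3(BJ)/def2-SVP. This step's barrier is 17.7 kcal/mol at M06-2X/def2-TZVP and 16.0 kcal/mol at ωB97M-V/def2-TZVP: it moves by -1.7 kcal/mol. In its class 338 steps are computed alike, median move -0.6 kcal/mol; the middle eight tenths reach from -1.1 kcal/mol to -0.3 kcal/mol: this step lies under the lower end of that span. For a next step of this class computed alike, add the class's median to its barrier at M06-2X/def2-TZVP and allow 0.5 kcal/mol either way for the barrier at ωB97M-V/def2-TZVP: the sum lay that near in eight of ten or more of the steps counted. Left as it stands, this step's 17.7 kcal/mol at M06-2X/def2-TZVP lies 1.7 kcal/mol from its barrier at ωB97M-V/def2-TZVP; adding the median gives 17.1 kcal/mol and leaves 1.1 kcal/mol: outside the allowance. This step is one of the 338 steps counted.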